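Let us put the step on the board and read it slowly: `C[Si](C)(C)[C:3]1=[CH:7][CH:8]=[CH:9][C@@H:4]1[SiH3:2]>>C[Si](C)(C)[C:3]1=[CH:4][C@@H:9]([SiH3:2])[CH:8]=[CH:7]1`

We have a five-membered ring of carbons, C3, C7, C8, C9 and C4, and we walk around it on the left-hand structure. C4 is the one saturated ring carbon. It carries a hydrogen and the silyl group, whose silicon is Si2. One neighbour of C4 is C3, and C3 carries the trimethylsilyl group. The other neighbour of C4 is C9, which carries a hydrogen and nothing else. So the silyl group has a silicon-bearing ring carbon on one side and a plain ring carbon on the other. The double bonds stand between C3 and C7 and between C8 and C9.

Now the right-hand structure. Si2 sits on C9, and C9 is the saturated ring carbon. The double bonds stand between C3 and C4 and between C7 and C8. The trimethylsilyl group still sits on C3, and none of its bonds is among those that change.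

Reading one drawing against the other, we can write the list on the board. Si2-C9 forms and Si2-C4 breaks. C4-C3 rises to a double bond, and C8-C7 rises to a double bond. C9-C8 drops to a single bond, and C7-C3 drops to a single bond.

As drawn, from left to right, this step is a [1,5]-sigmatropic shift of a silyl group around a cyclopentadiene ring.

We have a blind forecast to hand, made from these structures with no number of the calculation in sight. The forecaster reasoned that a large and polarisable silicon atom could stay partly bonded to C4 and C9 at once. It pictured the ring's double bonds reorganising underneath the migrating group. The forecaster argued that migration of silicon on such a ring should be cheap. The forecaster thought that the trimethylsilyl group on C3 would be a spectator and would perturb the barrier little. The forecaster inferred its value for the barrier from these two thoughts. The forecaster judged the two ends to be isomers of nearly equal energy. It expected the transition state to be central for that reason. The forecaster pictured silicon bridging C4 and C9 symmetrically at the saddle point. It concluded that the loss of one bond and the gain of the other would run in lockstep. It expected a smooth path in a single stage with no intermediate.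

Now we turn to the calculation and walk the path from the reactant end toward the product end. Unless something else is named, an energy here is an electronic energy at B3LYP-D3(BJ)/def2-SVP in the gas phase, and a barrier is counted from the minimum at the reactant end of the path. Bond orders are Wiberg bond orders in the IAO basis and charges are IAO charges.

Our eye stays on Si2, C4 and C9. At 1% of the stretch of the path in which the bonds change the electronic energy at B3LYP-D3(BJ)/def2-SVP in the gas phase is 2.7 kcal/mol above the minimum at the reactant end of the path, with Si2-C9 at 2.56 Å (bond order 0.08), Si2-C4 at 1.94 Å (0.78).

Where does the transition state lie? The transition state comes at 46% of the stretch of the path in which the bonds change. We look again at the same two bonds to silicon at that spot. At 46% of the stretch of the path in which the bonds change the electronic energy at B3LYP-D3(BJ)/def2-SVP in the gas phase is 14.5 kcal/mol above the minimum at the reactant end of the path, with Si2-C9 at 2.14 Å (bond order 0.45), Si2-C4 at 2.16 Å (0.42).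

How high is the top of the climb? The calculation gives a barrier in electronic energy above the minimum at the reactant end of the path at B3LYP-D3(BJ)/def2-SVP in the gas phase that comes to 14.5 kcal/mol. Beside it stands a barrier in electronic energy above the minimum at the reactant end of the path at ωB97M-V/def2-TZVP//B3LYP-D3(BJ)/def2-SVP in the gas phase that comes to 12.6 kcal/mol. The blind forecast of 16.0 kcal/mol for the barrier in electronic energy above the minimum at the reactant end of the path at B3LYP-D3(BJ)/def2-SVP in the gas phase came out 1.5 kcal/mol too high, which counts as a hit.

As for the position of the saddle point, the blind forecast that the transition state would be central holds: judged by how far the bond changes have come, the transition state is central.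

Now the sequence of the two bonds to silicon. Si2-C9 reaches half of its change at 45% of the stretch of the path in which the bonds change, and Si2-C4 reaches half of its change at 46% of that stretch. The blind forecast that the two bonds would change together along the path is left without a verdict here.

And the shape of the whole path? The forecast that the path would run in one stage holds: along the path the bonds change in one stage.

Past the saddle point we look at the same two distances once more. At 99% of the stretch of the path in which the bonds change the electronic energy at B3LYP-D3(BJ)/def2-SVP in the gas phase is 4.6 kcal/mol above the minimum at the reactant end of the path, with Si2-C9 at 1.94 Å (bond order 0.77), Si2-C4 at 2.59 Å (0.07). The point at 99% of that stretch is not the path's end: its energy stands 3.1 kcal/mol above the minimum at the product end of the path. The step has a reaction energy in electronic energy between the minima at the two ends of the path at B3LYP-D3(BJ)/def2-SVP in the gas phase that comes to 1.5 kcal/mol.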